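In the reaction `C[C:5]1(C)NC(O)(O)[C:9]1=O.[OH2:7]>>C[CH:5](C)NC(O)(O)[C:9](=O)[OH:7]`, C5 bears two methyl groups and the ring nitrogen, while C9 bears a ketone oxygen and is bonded to a carbon that carries two hydroxyl groups. The bonds that change in this step: a carbon-hydrogen bond forms, a carbon-oxygen bond forms, a carbon-carbon bond breaks and a hydrogen-oxygen bond breaks; the members of its class, steps that start from two molecules, drawn from a public data set and recomputed here, share this pattern. The sorting looks at the changing bonds and at which of them share an atom, at nothing beyond in the molecules; the members hold up to 10 non-hydrogen atoms.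

The ketone `C[C:5]1(C)NC(O)(O)[C:9]1=O` holds a four-membered ring of one nitrogen and three carbons. C5-C9 is the ring bond that joins the carbon with the methyl groups to the carbonyl carbon. The ring nitrogen carries one hydrogen and is bonded on its other side to the carbon with the two hydroxyl groups, and that carbon closes the ring to C9. The partner `[OH2:7]` is water, in which O7 bears H7 and one further hydrogen. Neither molecule carries a formal charge as drawn. O7-H7 breaks and C5-H7 forms, which moves H7 from the water oxygen to C5. C5-C9 breaks and C9-O7 forms, which places O7 on C9 where C5 was attached. At the saddle point, C5, C9, O7 and H7 make up a ring of four atoms. The product `C[CH:5](C)NC(O)(O)[C:9](=O)[OH:7]` is an open chain: C5 has become the methine carbon of an isopropyl group on the nitrogen, with the former H7 as its new hydrogen, and C9, now bearing O7 with its hydrogen, is the carbon of a carboxylic acid group.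

Barriers from the separated molecules, in electronic energy, in the gas phase, on geometries optimised at B3LYP-D3(BJ)/def2-SVP. The barrier of this step: 45.8 kcal/mol at B3LYP-D3(BJ)/def2-SVP; 55.5 kcal/mol at ωB97M-V/def2-TZVP; the move, +9.7 kcal/mol. Of its class 69 steps are computed alike: for them that move has a median of +8.8 kcal/mol, and eight of ten lie between +6.8 kcal/mol and +10.3 kcal/mol: this step lies inside that span. The barrier at B3LYP-D3(BJ)/def2-SVP with the class's median added came within 2.0 kcal/mol of the barrier at ωB97M-V/def2-TZVP in eight of ten or more of these steps: allow for as much on a next step of the class. This step's own two misses: 9.7 kcal/mol with nothing added, 0.9 kcal/mol with the median added (54.6 kcal/mol against 55.5 kcal/mol); the second is within the allowance. This step is one of the 69 steps counted.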